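Student: If a paper quotes one barrier for this loss of nitrogen, how far does that number depend on the level it was obtained at?

Tutor: Let us begin with the molecule, `C[C@@H:5](c1ncco1)[C:9](=O)[CH:7]=[N+:4]=[N-:2]`. C5 is a stereocentre that carries a methyl group, a five-membered oxazole ring and the carbonyl carbon C9. On the other side of C9 sits C7, which bears one hydrogen and the diazo group, N4 bonded to C7 and N2 at the end. N4 is drawn with a positive formal charge and N2 with a negative one.

Now look at the products, `C[C@@H:5](c1ncco1)[CH:7]=[C:9]=O` and `[N:4]#[N:2]`. C7-N4 breaks, N4-N2 rises to a triple bond, and the two nitrogen atoms leave as a molecule of their own. C5-C9 breaks and C5-C7 forms, so the carbon with the methyl group and the oxazole ring moves from the carbonyl carbon to its neighbour. C9-C7 rises to a double bond, and C9 ends up as the middle atom of a ketene, doubly bonded to oxygen on one side and to C7 on the other. All of this is written as a single step with a single saddle point.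

The saddle point and the minima on both sides were optimised at B3LYP-D3(BJ)/def2-SVP in the gas phase. Each other level is a single point on those same structures. Before any energy, the convention: what follows is electronic energy at B3LYP-D3(BJ)/def2-SVP in the gas phase wherever nothing else is named, with each barrier counted from the reactant at its lowest located minimum.

What does each other level do to the height of this saddle point? Keep the geometry's own level as the reference and take the three others in turn. Going to the same method with the triple-zeta basis, set against B3LYP-D3(BJ)/def2-SVP, B3LYP-D3(BJ)/def2-TZVP//B3LYP-D3(BJ)/def2-SVP lowers the barrier, counted from the reactant at its lowest located minimum, by 5.8 kcal/mol, both in electronic energy in the gas phase. For the next name, set against B3LYP-D3(BJ)/def2-SVP, M06-2X/def2-TZVP//B3LYP-D3(BJ)/def2-SVP lowers the barrier, counted from the reactant at its lowest located minimum, by 5.2 kcal/mol, both in electronic energy in the gas phase. For the third, set against B3LYP-D3(BJ)/def2-SVP, ωB97X-D/def2-TZVP//B3LYP-D3(BJ)/def2-SVP lowers the barrier, counted from the reactant at its lowest located minimum, by 4.2 kcal/mol, both in electronic energy in the gas phase.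

How high, then, is the barrier itself at each of them? In the same order of levels, on the geometries optimised at B3LYP-D3(BJ)/def2-SVP, the saddle point's and those of the minima on both sides, the barrier in electronic energy above the reactant at its lowest located minimum in the gas phase comes to 44.5 kcal/mol at B3LYP-D3(BJ)/def2-SVP, 38.7 kcal/mol at B3LYP-D3(BJ)/def2-TZVP, 39.3 kcal/mol at M06-2X/def2-TZVP and 40.4 kcal/mol at ωB97X-D/def2-TZVP.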